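What happens to a transition state when the methyl group at the end of a diene gives way to a 2-furyl group? Start from the drawing of the 2-furyl member: `c1coc(/[CH:9]=[CH:6]/[CH:3]=[CH2:2])c1.O=C[C:7](F)=[CH2:4]>>O=C[C@@:7]1(F)[C@H:9](c2ccco2)[CH:6]=[CH:3][CH2:2][CH2:4]1`. The diene here is `c1coc(/[CH:9]=[CH:6]/[CH:3]=[CH2:2])c1`. The methyl member uses `C/[CH:9]=[CH:6]/[CH:3]=[CH2:2]`, and its other partner is the same molecule, `O=C[C:7](F)=[CH2:4]`, with the fluorine and the formyl group on C7 and a methylene end at C4.

What must happen to these atoms? Read it off the structures. C2-C4 forms and C9-C7 forms, and a ring of six atoms closes. C3-C6 rises to a double bond, while C2-C3, C6-C9 and C4-C7 each drop to a single bond. Now, where is the change? The varied group stands on C9, and C9 is an atom that gains a bond in this step.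

That leaves you with some open questions. How high is the barrier in each member? How long is each new bond at the transition state? What sits on C9?

Take the barrier to begin with. Note the convention: the level is ωB97M-V/def2-TZVP//B3LYP-D3(BJ)/def2-SVP in the gas phase, the energies are given in electronic energy and a barrier is counted from the separated molecules, unless something else is named. The members are compared by their exo transition states, and the endo ones are left out. In the calculation, from the methyl member to the 2-furyl member the barrier in electronic energy above the separated molecules at ωB97M-V/def2-TZVP//B3LYP-D3(BJ)/def2-SVP in the gas phase goes down by 1.6 kcal/mol, from 17.7 kcal/mol to 16.1 kcal/mol.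

Now look inside each transition state, and judge for yourself what you see. One more convention comes in here: the bond orders are of Wiberg's kind, in the IAO basis and the charges are IAO charges, at B3LYP-D3(BJ)/def2-SVP. The varied group stands on C9. The bond to ask about next is therefore the one it touches, C9-C7. How long is it? In the optimised structures, C9-C7 at the transition state of the methyl member, 2.65 Å, is shorter than that bond at the transition state of the 2-furyl member, 2.77 Å.

Then comes the other new bond, C2-C4, at the opposite end of the diene. Which of the two has come further? Set them side by side in the methyl member: C9-C7 at the transition state of the methyl member, 2.65 Å, is longer than C2-C4, 2.02 Å. Here C2-C4 is further along than C9-C7 at the transition state of the methyl member. Turn to the 2-furyl member: C2-C4 at the transition state of the 2-furyl member, 2.01 Å, is shorter than C9-C7, 2.77 Å. There C2-C4 is further along than C9-C7 at the transition state of the 2-furyl member.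

What about the atom carrying the group? The computed charges say that the charge on C9 at the transition state of the 2-furyl member, -0.13 e, is more negative than that at the transition state of the methyl member, -0.09 e. For the remaining reacting atoms, the two members are about the same in the C2-C4 distance, the charge on C2, the charge on C4 and the charge on C7, all at the transition state.

Where on the path do these saddle points stand? For this pair, the transition state is early in both members. And where does the step end? At the ring products, the reaction energy in electronic energy between the separate, relaxed molecules of the two sides at ωB97M-V/def2-TZVP//B3LYP-D3(BJ)/def2-SVP in the gas phase for the 2-furyl member, -44.0 kcal/mol, is higher than that for the methyl member, -47.9 kcal/mol.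

You can also read the pair at the geometry's own level: the barrier in electronic energy above the separated molecules at B3LYP-D3(BJ)/def2-SVP in the gas phase for the methyl member, 10.0 kcal/mol, is higher than that for the 2-furyl member, 7.2 kcal/mol.

Does the barrier go along with the C9-C7 distance in this pair?

In this pair the lower barrier in electronic energy above the separated molecules at ωB97M-V/def2-TZVP//B3LYP-D3(BJ)/def2-SVP in the gas phase goes with the longer C9-C7 distance at the transition state.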